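We start at the board with the bonds that change: `C[O:2][CH:5](N)[C:7](C)(O)[OH:9]>>C[O:2][C:7](C)(O)[CH:5](N)[OH:9]`. As drawn, the chain carries a methoxy group and an amino group on one carbon, and a methyl group and two hydroxyl groups on the neighbouring carbon. The methoxy oxygen and one hydroxyl oxygen trade carbons. C7-O2 and C5-O9 form, while C7-O9 and C5-O2 break, and the four reacting atoms make a ring of four atoms at the transition state.

In e, and in the order reactant end of the path, transition state, product end, the labelled atoms bear these IAO charges, at B3LYP-D3(BJ)/def2-SVP: C7 0.40, 0.44, 0.39; O9 -0.57, -0.67, -0.53; C5 0.19, 0.20, 0.18; O2 -0.39, -0.61, -0.41. O2 is the oxygen of the methoxy group, with its methyl group on one side and the amino-bearing carbon on the other at the reactant end, and among the labelled atoms O2 has become more negative by 0.22 e on the way to the transition state, more than any other. Summed without regard to sign, the charge on the labelled atoms is larger at the transition state than at either end of the path.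

Again reactant end, transition state, product end of the path: the Wiberg orders (IAO basis, at B3LYP-D3(BJ)/def2-SVP) of the bonds that change: C7-O2 0.03, 0.14, 0.91; C5-O9 0.01, 0.47, 0.99; C7-O9 0.92, 0.26, 0.03; C5-O2 0.96, 0.36, 0.03. C7 is the carbon that holds the methyl group and the hydroxyl group that stays, O9 is the oxygen of the hydroxyl group that leaves it, and the methoxy oxygen is the one that arrives there; the calculation finds that among the bonds that form or break the one furthest along at the transition state is C7-O9, which breaks, at 74% of its change in bond order; the one least far along is C7-O2, which forms, at 13%. C5 is the carbon with the amino group and one hydrogen, the atom at which both oxygens of the swap are attached in turn. C5-O2 and C5-O9 make up 43% and 43% of the stretching of the four forming and breaking bonds in the transition state's imaginary mode (733i cm-1): the largest shares. Reactant end of the path, transition state, product end: in that order, the sum of the Wiberg orders of the changing bonds that end at one atom: O2 (C7-O2 and C5-O2): 0.99, 0.50, 0.94, the transition state's the lowest of the three. For this exchange of the methoxy oxygen and the hydroxyl oxygen across the bond between the two carbons we get from the calculation a barrier in electronic energy above the minimum at the reactant end of the path at ωB97M-V/def2-TZVP//B3LYP-D3(BJ)/def2-SVP in the gas phase that comes to 77.9 kcal/mol.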